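`C[C:4]1([C-:2]=[NH2+:3])C(=O)C=[CH:5]1`

Two bonds decide this step: C2-C5 forms and C4-C5 breaks. The reactant is `C[C:4]1([C-:2]=[NH2+:3])C(=O)C=[CH:5]1`, the product `C[C:4]1=[C:2]([NH2:3])[CH:5]=CC1=O`.

What do the drawn structures say about the skeleton? In the reactant C4 is a ring carbon that carries a methyl group and, outside the ring, the carbon C2 with its nitrogen N3. C4 and C5 are neighbours in a four-membered ring that also holds the carbonyl carbon. C2 is drawn with a negative formal charge and N3 with a positive one. In the product C2 stands between C4 and C5, so the ring has five members, and both formal charges are gone.

What happens to the other two bonds? C2-C4 rises to a double bond. C2-N3 drops to a single bond, which leaves N3 as an amino group on the new ring.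

Which atoms are tied up at the saddle point? C2, C4 and C5 form a three-membered ring of reacting atoms there, while C2-N3 lies outside that ring. C5 passes from C4 to C2 across this triangle.

How are the energies of this migration counted? For everything below, the level is B3LYP-D3(BJ)/def2-SVP in the gas phase and the energies are given in electronic energy, unless something else is named; a barrier is counted from the minimum at the reactant end of the path. The saddle point and the minima on both sides were optimised at that level, and each other level is a single point on those structures.

How does the barrier differ when the dispersion term is left out, and how does it differ at the two other levels with their own basis set? These questions are taken one level at a time.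

What does the dispersion term do? According to the calculation, at B3LYP-D3(BJ)/def2-SVP, in electronic energy, the D3(BJ) dispersion term moves the barrier, counted from the minimum at the reactant end of the path, by 0.6 kcal/mol, which counts as about the same.

What does the next level do to the barrier? Here going from B3LYP-D3(BJ)/def2-SVP to M06-2X/def2-TZVP//B3LYP-D3(BJ)/def2-SVP, in electronic energy in the gas phase, raises the barrier, counted from the minimum at the reactant end of the path, by 1.1 kcal/mol.

And the remaining level? In this case going from B3LYP-D3(BJ)/def2-SVP to ωB97M-V/def2-TZVP//B3LYP-D3(BJ)/def2-SVP, in electronic energy in the gas phase, raises the barrier, counted from the minimum at the reactant end of the path, by 3.6 kcal/mol.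

How high is the barrier itself at each level? Computed for this saddle point, the barrier in electronic energy above the minimum at the reactant end of the path in the gas phase, always with the saddle point and the minima on both sides as optimised at B3LYP-D3(BJ)/def2-SVP, comes to 21.4 kcal/mol at B3LYP-D3(BJ)/def2-SVP, 20.7 kcal/mol at B3LYP/def2-SVP, 22.5 kcal/mol at M06-2X/def2-TZVP and 25.0 kcal/mol at ωB97M-V/def2-TZVP.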